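`COC[C@H:2](C)[C:7](=O)[N:5]=[N+:9]=[N-:6]`

Which groups sit at the reacting atoms? Both molecules are acyl azides. In each, C2 carries a hydrogen, a methyl group and one chain, and it is bonded to the carbonyl carbon C7. C7 in turn carries the azide chain N5, N9, N6. The chain on C2 is what differs: a methoxymethyl group in `COC[C@H](C)C(=O)N=[N+]=[N-]` and a propyl group in `CCC[C@@H](C)C(=O)N=[N+]=[N-]`.

Where does the change stand relative to the bonds that are made and broken? For the methoxymethyl member the step reads `COC[C@H:2](C)[C:7](=O)[N:5]=[N+:9]=[N-:6]>>COC[C@H:2](C)[N:5]=[C:7]=O.[N:9]#[N:6]`. C2-N5 forms, while C2-C7 and N5-N9 break, and C7-N5 rises to a double bond and N9-N6 to a triple bond. N9 and N6 leave as dinitrogen. The varied group therefore sits directly on C2, an atom that swaps one partner for another. The atom of the chain bonded to C2 is a methylene carbon in both members. They part at the next atom along the chain, an ether oxygen in the methoxymethyl group and a carbon in the propyl group.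

What should that difference do to the barrier? The forecaster reasoned that C2 would carry a partial positive charge as it moves onto N5. It reasoned that the ether oxygen would pull electron density through the methylene and nudge the barrier up. The propyl chain was thought to support the developing charge slightly better. The forecaster expected these effects to be weak because a saturated carbon separates the oxygen from C2. The forecaster concluded that the two barriers would come out the same, and it put a figure on the gap between them.

Unless something else is named, an energy here is an electronic energy at ωB97M-V/def2-TZVP on geometries from B3LYP-D3(BJ)/def2-SVP in the gas phase, and a barrier is counted from the reactant at its lowest located minimum. The blind forecast that the two barriers would come out about the same does not hold: the barrier in electronic energy above the reactant at its lowest located minimum at ωB97M-V/def2-TZVP//B3LYP-D3(BJ)/def2-SVP in the gas phase for the methoxymethyl member, 27.9 kcal/mol, is higher than that for the propyl member, 26.2 kcal/mol. The width of the gap: the blind forecast of 0.5 kcal/mol for the gap between the two barriers in electronic energy above the reactant at its lowest located minimum at ωB97M-V/def2-TZVP//B3LYP-D3(BJ)/def2-SVP in the gas phase came out 1.2 kcal/mol too small. Going from one group on C2 to the other, the barrier in electronic energy above the reactant at its lowest located minimum at ωB97M-V/def2-TZVP//B3LYP-D3(BJ)/def2-SVP in the gas phase of the propyl member lies 1.7 kcal/mol below that of the methoxymethyl member.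

How far has each bond come at the saddle point? By bond order is meant the Wiberg bond order in the IAO basis, at B3LYP-D3(BJ)/def2-SVP. The varied group stands on C2. The bonds to ask about are C2-N5 and C2-C7, and then N5-N9.

At the transition state of the methoxymethyl member, N5-N9 is further along than C2-N5, and N5-N9 is further along than C2-C7 at the transition state of the methoxymethyl member.

At the transition state of the propyl member, N5-N9 is further along than C2-N5, and at the transition state of the propyl member, C2-C7 is less advanced than N5-N9.

And the bonds seen as a set, member beside member? The two members are about the same in the mean share of their change in bond order that the three forming and breaking bonds have made, the share of its change in bond order that C2-N5 has made, the share of its change in bond order that C2-C7 has made, the share of its change in bond order that N5-N9 has made and the synchronicity, all at the transition state. On the place of the saddle point along the path, the transition state is early in both members.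

Where does the step end? The reaction energy in electronic energy between the separate, relaxed molecules of the two sides at ωB97M-V/def2-TZVP//B3LYP-D3(BJ)/def2-SVP in the gas phase for the methoxymethyl member, -55.1 kcal/mol, is lower than that for the propyl member, -53.8 kcal/mol.

How far does the gap hang on the level of theory? The barrier in electronic energy above the reactant at its lowest located minimum at B3LYP-D3(BJ)/def2-SVP in the gas phase for the propyl member, 34.1 kcal/mol, is lower than that for the methoxymethyl member, 35.7 kcal/mol.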